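Which groups sit on or next to the reacting atoms in `CC(C)(C)[S@:1](=O)[O:7][CH2:2][CH:4]=[C:5](C)C>>CC(C)(C)[S@@:1](=O)([C:5](C)(C)[CH:4]=[CH2:2])=[O:7]`? On the left you have a sulfinate ester. Its sulfur, S1, bears a tert-butyl group and a doubly bonded oxygen, and a single bond links it to O7. O7 sits on C2, a methylene carbon. C2 is joined to C4, which carries one hydrogen, and C4 is double-bonded to C5, which carries two methyl groups. The step drawn here, read from left to right, is a [2,3] rearrangement of an allyl sulfinate to an allyl sulfone. Which bonds change? C2-O7 breaks. C5-S1 forms, a new bond from the sulfur to the carbon with the two methyl groups. In the chain, C5-C4 drops to a single bond and C4-C2 rises to a double bond, while O7-S1 rises to a double bond. What is new on the right? You now have a sulfone: S1 bears two doubly bonded oxygens, the tert-butyl group and C5. C5 bears S1, two methyl groups and C4, and C2 is the terminal methylene carbon of a vinyl group. Gas phase, electronic energies, barriers from the reactant at its lowest located minimum; the geometries come from B3LYP-D3(BJ)/def2-SVP. The barrier of this step: 31.2 kcal/mol at B3LYP-D3(BJ)/def2-SVP; 33.8 kcal/mol at ωB97M-V/def2-TZVP; the move, +2.6 kcal/mol. In its class, 38 steps computed alike, the same change comes to +0.7 kcal/mol in the median and to between -0.4 kcal/mol and +1.3 kcal/mol in eight of ten: this step lies over the upper end of that span. The class moves by +0.7 kcal/mol in the median, by less than its allowance; on a single step the median may help or not; for a next step of this class computed alike, add the class's median to its barrier at B3LYP-D3(BJ)/def2-SVP and allow 1.1 kcal/mol either way for the barrier at ωB97M-V/def2-TZVP: in the class itself that held for eight of ten or more of the steps. Two distances for this step: 2.6 kcal/mol between its barriers at B3LYP-D3(BJ)/def2-SVP and at ωB97M-V/def2-TZVP as they stand, 1.9 kcal/mol once the median is added (31.9 kcal/mol): the latter is outside the allowance. This step is not among the 38 steps counted.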